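Which bonds change in `CC(C)[C:9]#[CH:1].Cl[B:7](Cl)[Cl:4]>>CC(C)/[C:9](=[CH:1]/[Cl:4])[B:7](Cl)Cl`, and how high is the barrier of this step?

The bonds to make are C9-B7 and C1-Cl4, and the bond to break is B7-Cl4. As drawn, from left to right, this step is a haloboration of an alkyne, boron and the halogen adding to one side over four centres. Take the two molecules in turn. The alkyne `[CH:1]#[C:9]C(C)C` is terminal: C1 is its end carbon and carries one hydrogen, and C9 is its inner carbon and carries the isopropyl group. The partner `Cl[B:7](Cl)[Cl:4]` is boron trichloride, with three chlorine atoms on B7, one of them labelled Cl4. C9-C1 drops from a triple to a double bond. In the product `CC(C)/[C:9](=[CH:1]/[Cl:4])[B:7](Cl)Cl`, C9 bears the isopropyl group and a new bond to B7, C1 bears its hydrogen and a new bond to Cl4, and B7 now bears two chlorine atoms.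

In this class two molecules meet at the saddle point; its barriers here are measured from the separated molecules, at B3LYP-D3(BJ)/def2-SVP, on that level's own geometries and harmonic frequencies, each gas ideal at 1 atm, 298.15 K. Zero-point energy, thermal enthalpy and entropy all change on the way up; the first two changes, and minus the temperature times the third, make the electronic barrier a free energy of activation. This step's barrier goes from 12.8 kcal/mol in electronic energy to 25.0 kcal/mol in free energy: by +12.2 kcal/mol. Taken alone the entropy term amounts to +11.9 kcal/mol; joining two freely moving molecules into one unit at the saddle point trades translation and rotation for vibration. 59 steps counted for the class: a median correction of +12.3 kcal/mol, four in five between +10.4 kcal/mol and +13.9 kcal/mol; this step's correction lies inside that range. To estimate a further step of this class, add 12.3 kcal/mol to its electronic barrier and expect to be within 1.9 kcal/mol, as for at least four in five counted steps. Applied here the rule yields 25.1 kcal/mol, the calculation 25.0 kcal/mol; that leaves 0.1 kcal/mol, which is inside the margin.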